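`C[CH2:6][NH:5][CH:3]=[O:2]`

What does it take for the ethyl group of a formamide to pass from nitrogen to oxygen?

Start with the ring of the reacting atoms at the saddle point: it has four atoms, C6, N5, C3 and O2, and they are labelled in this reaction: `C[CH2:6][NH:5][CH:3]=[O:2]>>[H]/[N:5]=[CH:3]/[O:2][CH2:6]C`. In this step, as in every member of its class, a carbon-oxygen bond forms, a carbon-nitrogen bond breaks, a carbon-nitrogen single bond becomes a double bond and a carbon-oxygen double bond becomes a single bond; the members are steps that start from one molecule, all from two public data sets and recomputed here. Of a structure only the changing bonds, and which of them have an atom in common, decide on membership; 10 non-hydrogen atoms is the largest member's size.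

Now take the step itself, one atom at a time. The reactant is a formamide with an ethyl group on nitrogen. N5 bears that ethyl group through its methylene carbon C6, and it also bears one hydrogen and the formyl carbon C3. C3 bears a hydrogen of its own and is double-bonded to O2, which has no other partner. C6 bears two hydrogens and the methyl group of the ethyl chain. In the reactant, the path from C6 to O2 runs over N5 and C3. Both structures are neutral as drawn.

The C6-N5 bond breaks and the C6-O2 bond forms. N5-C3 rises to a double bond and C3-O2 drops to a single bond. The product is ethyl formimidate: O2 now stands between C3 and C6 and bears the ethyl group, while N5 bears one hydrogen and its double bond to C3.

The two barriers told here count from the minimum at the reactant end of the path; in this class one molecule passes through the saddle point; all at B3LYP-D3(BJ)/def2-SVP, geometries and harmonic frequencies too, as an ideal gas at 298.15 K and 1 atm. A free energy of activation holds more than the electronic barrier: the changes in zero-point energy and thermal enthalpy, and the entropy change times minus the temperature. This step's barrier goes from 71.4 kcal/mol in electronic energy to 69.2 kcal/mol in free energy: by -2.2 kcal/mol. Among 111 steps of this class the correction runs from -3.1 kcal/mol to -1.1 kcal/mol in four cases of five, with -2.3 kcal/mol as its median; the step told here lies inside that range. With 2.3 kcal/mol taken off, the electronic barrier met the barrier in free energy within 1.2 kcal/mol in at least four of five counted steps; the same serves for a further step of the class. Checked on this step itself: 69.1 kcal/mol from the rule, 69.2 kcal/mol from the calculation, a distance of 0.1 kcal/mol, inside the margin.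

How often such an estimate holds was counted on some computed cases of the class; for further cases it may hold less often.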